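For the step `C=C[N+:2](O)([O-:6])[CH3:5]>>C=C[N:2](O)[O:6][CH3:5]`, what separates the barriers from two kinds of calculation on one set of geometries, where does that gap stand among the steps of its class, and what allowance does a next step of the class need? N2 of the reactant bears four groups as drawn: a vinyl group, a hydroxyl group, the methyl group with carbon C5, and the oxygen O6, which carries a formal negative charge against the formal positive charge on N2. In this step, as in every member of its class, a carbon-oxygen bond forms and a carbon-nitrogen bond breaks; the members are steps that start from one molecule, all from a public data set and recomputed here. In the steps of one class the same bonds change and the same ones share an atom; the members have at most 10 non-hydrogen atoms. The two formal charges cancel, so the reactant is one neutral molecule. C5 has three hydrogens and a single bond to N2. O6 has a single bond to N2 and no other bond. The methyl group passes from N2 to O6: C5-O6 forms and C5-N2 breaks in the same step. At the saddle point C5, N2 and O6 form a ring of three atoms. What is new in the product is its methoxy group: O6 now bears C5 and N2, N2 bears three single bonds, and neither atom has a formal charge. The geometries come from B3LYP-D3(BJ)/def2-SVP; the barriers, electronic energies in the gas phase, count from the minimum at the reactant end of the path. From B3LYP-D3(BJ)/def2-SVP to ωB97M-V/def2-TZVP this step's barrier goes from 63.6 kcal/mol to 62.9 kcal/mol: by -0.7 kcal/mol. The 145 steps of its class computed alike show +0.6 kcal/mol in the median for that change, eight of ten between -2.4 kcal/mol and +2.8 kcal/mol: this step lies inside that span. The class moves by +0.6 kcal/mol in the median, by less than its allowance; on a single step the median may help or not; the barrier at ωB97M-V/def2-TZVP of a next step computed alike is estimated by its barrier at B3LYP-D3(BJ)/def2-SVP with the class's median added, give or take 3.0 kcal/mol: in the class itself that held for eight of ten or more of the steps. This step's own barriers, 63.6 kcal/mol at B3LYP-D3(BJ)/def2-SVP and 62.9 kcal/mol at ωB97M-V/def2-TZVP, differ by 0.7 kcal/mol; the class's median added gives a sum of 64.2 kcal/mol, 1.3 kcal/mol away: within the allowance; on this step the median added makes the miss larger, not smaller. This step belongs to the 145 steps counted.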